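Bonds to make and break, by label, in `O=[C:8]=[CH:9]Br.O=[C:4]=[CH:1]Br>>O=[C:8]1[C@@H:9](Br)[C:4](=O)[C@@H:1]1Br`: C9-C4 forms and C8-C1 forms. As drawn, from left to right, this step is a [2+2] cycloaddition of two ketenes to a cyclobutane-1,3-dione.

Both reactants are the same molecule, bromoketene, `O=C=CBr`, and only the labels tell them apart. In the one labelled `O=[C:8]=[CH:9]Br`, C8 is the middle carbon of the chain: it carries a double bond to oxygen, a double bond to C9, and nothing else. C9 is the end carbon and bears one bromine and one hydrogen. In the partner, `O=[C:4]=[CH:1]Br`, C4 plays the part of C8 and C1 the part of C9, with one bromine and one hydrogen on C1.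

The pairing is head to tail: each new bond joins the middle carbon of one molecule to the bromine-bearing carbon of the other, C4 to C9 and C8 to C1. C8 and C4 get no bond to each other, and neither do C9 and C1. No bond breaks outright: C9-C8 drops to a single bond, and C1-C4 drops to a single bond. The two carbon-oxygen double bonds stand as drawn on both sides, and each bromine and each hydrogen keeps its carbon, so no atom is lost.

New in `O=[C:4]1[C@H:9](Br)[C:8](=O)[C@H:1]1Br` is a four-membered ring of carbon atoms, running C8, C9, C4, C1. C8 and C4 are now ring carbonyl carbons, across the ring from each other, and C9 and C1 are ring carbons that each hold a bromine and a hydrogen, both drawn as stereocentres with a set configuration.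

Gas phase, electronic energies, barriers from the separated molecules; the geometries come from B3LYP-D3(BJ)/def2-SVP. 12.0 kcal/mol at B3LYP-D3(BJ)/def2-SVP, 13.5 kcal/mol at B3LYP-D3(BJ)/def2-TZVP: this step's barrier moves by +1.5 kcal/mol between the two. Over 99 steps of the class, computed alike, that change has a median of +3.0 kcal/mol; its middle eight tenths run from +1.7 kcal/mol to +4.0 kcal/mol: this step lies under the lower end of that span. Add the class's median to a barrier at B3LYP-D3(BJ)/def2-SVP: in eight of ten or more of these steps the sum lay within 1.3 kcal/mol of the barrier at B3LYP-D3(BJ)/def2-TZVP; on a next step of the class allow for as much. Held against this step: the sum, 15.0 kcal/mol, lies 1.5 kcal/mol from the barrier at B3LYP-D3(BJ)/def2-TZVP, 13.5 kcal/mol: outside the allowance.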